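A: The forecaster could see the six-membered ring `C[Si](C)(C)C[C@H:9]1[CH:1]=[CH:5][CH2:6][N:4]=[N:2]1`, with the trimethylsilylmethyl group on C9, and it was told which bonds change. It could see no energy and no distance from the calculation.

B: What has to happen in the drawn structures?

A: C9-N2 and C6-N4 break, and N4-N2 ends as the triple bond of dinitrogen. C9-C1 and C5-C6 rise to double bonds, and C1-C5 drops to a single bond. The products are the diene `C=C/C=C\C[Si](C)(C)C` and `N#N`.

B: What did the forecaster make of that?

A: It reasoned that six electrons move around the ring in a single step. It also reasoned that the new triple bond and the conjugated diene would release a great deal of energy. The forecaster concluded that the saddle point would be early, with both carbon-nitrogen bonds stretched and still short of broken. From that picture it guessed a value for the barrier and a length for each bond.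

B: Did it treat the two ends alike?

A: C6 is a plain methylene, and C9 carries the silicon group. The forecaster reasoned that C9 would turn slightly electron-deficient as its bond to N2 stretched, and that the carbon-silicon bond could donate into that centre. It expected C9-N2 to be slightly longer than C6-N4 at the saddle point.

B: Now the calculation. What about the energy of the whole step?

A: First the convention: energies are given in electronic energy at ωB97M-V/def2-TZVP//B3LYP-D3(BJ)/def2-SVP in the gas phase, unless something else is named, and a barrier is counted from the reactant at its lowest located minimum. The calculation assigns the step a reaction energy of -37.7 kcal/mol in electronic energy between the separate, relaxed molecules of the two sides at ωB97M-V/def2-TZVP//B3LYP-D3(BJ)/def2-SVP in the gas phase.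

B: How high is the climb?

A: On the geometries optimised at B3LYP-D3(BJ)/def2-SVP, the saddle point's and those of the minima on both sides, the barrier in electronic energy above the reactant at its lowest located minimum in the gas phase comes to 12.5 kcal/mol at B3LYP-D3(BJ)/def2-SVP, 9.9 kcal/mol at B3LYP-D3(BJ)/def2-TZVP, 14.4 kcal/mol at PBE0-D3(BJ)/def2-TZVP, 15.9 kcal/mol at ωB97X-D/6-311+G(d,p) and 16.0 kcal/mol at ωB97M-V/def2-TZVP. The blind forecast of 26.0 kcal/mol for the barrier in electronic energy above the reactant at its lowest located minimum at ωB97M-V/def2-TZVP//B3LYP-D3(BJ)/def2-SVP in the gas phase lies 10.0 kcal/mol over the calculated value.

B: Then the geometry. Where do the two breaking bonds start?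

A: The path starts with a C9-N2 distance of 1.51 Å at the reactant end of the path and a C6-N4 distance of 1.50 Å.

B: And at the saddle point?

A: The saddle point has a single imaginary frequency of 544i cm-1. The optimised structure has a C9-N2 distance of 1.84 Å at the transition state. The forecast of 2.15 Å for C9-N2 is 0.31 Å longer than the calculated value. The second breaking bond comes with a C6-N4 distance of 1.85 Å. The forecast of 2.05 Å for C6-N4 is 0.20 Å longer than the calculated value.

B: Set side by side?

A: C9-N2 at the transition state, 1.84 Å, and C6-N4, 1.85 Å, are about the same.

B: What do the bond orders say?

A: A word on the scheme: the charges are IAO charges and the bond orders are of Wiberg's kind, in the IAO basis, at B3LYP-D3(BJ)/def2-SVP. The saddle point carries C9-N2 with a bond order of 0.57 at the transition state and C6-N4 with a bond order of 0.58. The nitrogen pair has N4-N2 with a bond order of 2.36. The carbon chain shows C9-C1 with a bond order of 1.24, C5-C6 with a bond order of 1.28 and C1-C5 with a bond order of 1.59.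

B: And the course of the path?

A: The path has a single stage, and along the path C6-N4 and C9-N2 change together. The calculation assigns a synchronicity of 1.00 at the transition state.

B: How far along is the saddle point?

A: The two breaking bonds have made 40% of their change in bond order on average at the transition state. The blind forecast that the transition state would be early holds: the saddle point is early.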